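`C[B@H-:5](Cc1ccccc1)[N+:3](C)=[CH2:9]>>C[B:5](Cc1ccccc1)[N:3](C)[CH3:9]`

`C[B@@H-:5](C1OCCO1)[N+:3](C)=[CH2:9]>>C[B:5](C1OCCO1)[N:3](C)[CH3:9]`

The pair shown is made of two reactions of a single class: from left to right as drawn, a hydride shift from boron to carbon in the Lewis adduct of a borane and an imine each time.

One change separates the two structures: the group on B5. In the benzyl member it is a benzyl group, and in the 1,3-dioxolan-2-yl member it is a 1,3-dioxolan-2-yl group. Left-hand side, both members: one molecule, with B5 carrying a methyl group, the varied group, H5 and N3. N3 also carries a methyl group and is double-bonded to the methylene carbon C9. Formal charges there: minus on B5, plus on N3. Right-hand side: again one molecule, now uncharged. B5 has three substituents, and N3 carries B5 and two methyl groups, one of which is C9 with the former H5 on it. New on the right: the H5-C9 bond. Gone: the B5-H5 bond. C9-N3 drops to a single bond. On both sides the varied group stands directly on B5, an atom whose bonds change. In the benzyl member a methylene carbon joins B5, and the phenyl ring hangs on that carbon. In the 1,3-dioxolan-2-yl member B5 is bonded to a carbon of a five-membered ring, the one between the two ring oxygens.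

The four reaction energies are electronic energies, computed at B3LYP-D3(BJ)/def2-SVP; a difference of 1.0 kcal/mol or less is too close to call; above that, the lower reaction energy is the more negative or less positive one; reactants and products keep their gas-phase structures, and the solvent model is applied to these in a single-point calculation; both reaction energies are defined alike: the difference between the reactant and the product, each at its lowest located minimum, with the left-hand side subtracted.

The benzyl member's reaction energy in the gas phase amounts to -30.2 kcal/mol, the 1,3-dioxolan-2-yl member's to -26.7 kcal/mol; the benzyl member's reaction energy is the lower of the two, by 3.5 kcal/mol.

The reaction energies in a conductor-like polarizable continuum model of acetonitrile are -26.1 kcal/mol (the benzyl member) and -23.1 kcal/mol (the 1,3-dioxolan-2-yl member): the benzyl member is lower in reaction energy by 3.0 kcal/mol.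

The difference, the 1,3-dioxolan-2-yl member's reaction energy less the benzyl member's, is itself a reaction energy: that of a formal exchange, the 1,3-dioxolan-2-yl member's reaction run forwards and the benzyl member's run backwards.

Between the gas phase and the conductor-like model of acetonitrile the shifts in reaction energy are +4.1 kcal/mol for the benzyl member, +3.6 kcal/mol for the 1,3-dioxolan-2-yl member: the difference goes from +3.5 kcal/mol to +3.0 kcal/mol, a change of 0.5 kcal/mol.

The count for this class covers 115 pairs built from 80 reactions: signs aside, the median is 5.5 kcal/mol for a reaction energy's shift and 0.6 kcal/mol for a difference's change, and 1.0 kcal/mol bounds the change in eight pairs out of ten; 79 pairs can be ranked in the gas phase, and in the conductor-like model of acetonitrile the ranking is unchanged in 69, reversed in none and lost, as too close, in 10; that count includes this pair.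

If a further pair from the class is to be judged, the difference in the conductor-like model of acetonitrile can be put equal to the one in the gas phase, a rule that is off by 1.0 kcal/mol or less eight times out of ten; the lower member stays the lower in 69 of 79 pairs that can be ranked; for a single reaction energy the median shift is 5.5 kcal/mol, two times the difference's 0.6 kcal/mol or more; the accuracy of the continuum model is not what these counts test.

This pair's own difference changes by 0.5 kcal/mol between the two settings, within the rule's 1.0 kcal/mol; the ranking is the same both times: the benzyl member lies lower in the gas phase and in the conductor-like model of acetonitrile.

How often such an estimate holds was counted on some computed cases of the class; for further cases it may hold less often.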